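Student: How high is the barrier when the amidine hands its methyl group to butadiene, and what does the transition state look like?

Let me begin with what a forecaster could see, and what was hidden. It saw the two drawn molecules, the product, and which bonds change; it saw no number of the calculation. The reaction is `C=C[CH:5]=[CH2:2].[H]/[N:1]=[C:3](\N)[CH3:4]>>C=C[CH:5]([CH2:2][NH:1][C-:3]=[NH2+])[CH3:4]`, and partner A is `[H]/[N:1]=[C:3](/[CH3:4])N`, which bears N1, C3 and C4, and partner B is `C=C[CH:5]=[CH2:2]`, which bears C2 and C5. Reading the drawing: C4-C5 forms, N1-C2 forms, and C4-C3 breaks. The product is drawn with a negative formal charge on C3 and a positive one on the neighbouring nitrogen. The reacting atoms N1, C3, C4, C5 and C2 form a ring of five atoms at the transition state.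

Now the reasoning from the structures alone. The forecaster pictured the methyl carbon passing between its old and its new carbon partner as a bridge. It reasoned that a saturated methyl group would have to flatten its three hydrogen atoms and carry two partial bonds at once. The forecaster judged that a ring of this size should give poor overlap for such a transfer. It thought that the amino group would steady the carbon left behind only somewhat, and that the product should lie above the starting pair in energy. The forecaster argued that the diene side would offer no driving force worth counting, since one double bond was expected to remain. From a costly migration and an unfavourable product, the forecaster concluded that the barrier would be very high and that the saddle point would look like the product. It expected the bond from the methyl carbon to the amidine carbon to be much stretched there. The forecaster reasoned that the nitrogen lone pair could engage the alkene end once the methyl had begun to leave, so the new bond to nitrogen should be partly made yet still long.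

Turn to the geometry of the computed saddle point. Take the breaking bond: the methyl group starts from a C4-C3 distance of 1.51 Å at the reactant end of the path, and the optimised saddle point has a C4-C3 distance of 2.11 Å at the transition state. The forecast of 2.15 Å for C4-C3 came out 0.04 Å too long, which counts as a hit. The other side of the bridge shows a C4-C5 distance of 2.24 Å. For the bond to nitrogen the calculation finds an N1-C2 distance of 1.52 Å, against an N1-C2 distance of 1.45 Å at the product end of the path. On this length, the blind forecast of 1.95 Å for N1-C2 at the transition state came out 0.43 Å too long.

How far have the bonds come? A convention is needed: charges are IAO charges and bond orders are Wiberg bond orders in the IAO basis, at B3LYP-D3(BJ)/def2-SVP. By that count N1-C2 stands at 88% of its change in bond order at the transition state, while C4-C5 stands at 46% of its change in bond order and C4-C3 stands at 57% of its change in bond order. On average the three forming and breaking bonds stand at 64% of their change in bond order. Regarding the place of the saddle point on the path, the blind forecast that the transition state would be late holds: the saddle point is late.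

That leaves the energy, and again a convention comes in: barriers are counted from the separated molecules; unless something else is named they are given in electronic energy, in the gas phase, at M06-2X/def2-TZVP//B3LYP-D3(BJ)/def2-SVP. The cost can be split between the two molecules: the 78.7 kcal/mol of electronic energy to distort partner A, the 34.8 kcal/mol of electronic energy to distort partner B and the electronic interaction energy of -30.4 kcal/mol between them add up to the barrier of 83.1 kcal/mol in electronic energy above the separated molecules at B3LYP-D3(BJ)/def2-SVP in the gas phase. At the reference level the climb is a barrier in electronic energy above the separated molecules at M06-2X/def2-TZVP//B3LYP-D3(BJ)/def2-SVP in the gas phase that comes to 91.2 kcal/mol. The blind forecast of 75.0 kcal/mol for the barrier in electronic energy above the separated molecules at M06-2X/def2-TZVP//B3LYP-D3(BJ)/def2-SVP in the gas phase came out 16.2 kcal/mol too low.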